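`Clc1cccc([S@@:4]([S:8][CH3:9])=[O:2])c1`

Three groups sit on S4, which is drawn as a stereocentre: an aryl ring with a chlorine meta to that sulfur, the doubly bonded oxygen O2, and S8. Next to S4, S8 carries one further substituent, the methyl group of C9, and H9 is one of the three hydrogens on C9. The reaction as drawn is `Clc1cccc([S@@:4]([S:8][CH3:9])=[O:2])c1>>[CH2:9]=[S:8].Clc1cccc([S:4][OH:2])c1`. The step drawn here, read from left to right, is a syn elimination of a thiosulfinate over five centres, giving a thiocarbonyl compound and a sulfenic acid. In the reactant, O2 bears no hydrogen. H9 passes from carbon to oxygen: the H9-C9 bond breaks and the H9-O2 bond forms. The S8-S4 bond breaks, which divides the reactant into two molecules. C9-S8 rises to a double bond. In the first product, C9 is a methylene end and S8 has C9 as its sole neighbour. In the second product, S4 is bonded to the aryl ring and to O2, and O2 is singly bonded to S4 and bears the former H9. In this class one molecule passes through the saddle point; its barriers here are measured from the reactant at its lowest located minimum, at B3LYP-D3(BJ)/def2-SVP, gas phase, on that level's own geometries and harmonic frequencies. Zero-point energy is what a molecule's vibrations keep at absolute zero; a barrier takes in its change from starting point to saddle point. In electronic energy the barrier is 18.1 kcal/mol, with zero-point energy 14.7 kcal/mol: this step's correction comes to -3.4 kcal/mol. The corrections of 96 counted steps of the class have a median of -3.5 kcal/mol; four fifths lie from -3.9 kcal/mol to -3.3 kcal/mol; the step told here lies inside that range. For a further step of the class: its electronic barrier less 3.5 kcal/mol, margin 0.4 kcal/mol: enough in at least four of five counted steps. What the median correction gives here, 14.6 kcal/mol, misses the computed 14.7 kcal/mol by 0.1 kcal/mol: inside the margin. Oxidised sulfur needs a larger basis than def2-SVP. On the same geometries the more reliable ωB97M-V/def2-TZVP gives this step an electronic barrier of 29.8 kcal/mol.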